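Question: from the reactant `C/[C:8](=[CH:9]\O)[C:4](C)(O)[CH:3]=O`, which bonds change in each of the two channels, and how do the two barriers compare?

Read the drawn structure before anything else. C4 bears a methyl group, a hydroxyl group and the formyl carbon C3, and it is bonded to C8. C8 bears a methyl group and is doubly bonded to C9, which bears a hydroxyl group and one hydrogen.

Channel 1 is `C/[C:8](=[CH:9]\O)[C:4](C)(O)[CH:3]=O>>C[C:8]1([CH:3]=O)[CH:9](O)[C:4]1(C)O`. Between reactant and product C4-C3 breaks, C8-C3 forms and C4-C9 forms, and C8-C9 drops to a single bond. The product `C[C:4]1(O)[CH:9](O)[C:8]1(C)[CH:3]=O` holds a three-membered ring of C4, C8 and C9, with the formyl group on C8.

Channel 2 is `C/[C:8](=[CH:9]\O)[C:4](C)(O)[CH:3]=O>>C/[C:8]([CH:9](O)[CH:3]=O)=[C:4](/C)O`. Here C4-C3 breaks, C3-C9 forms, C4-C8 rises to a double bond and C8-C9 drops to a single bond. The product `C/[C:4](O)=[C:8](/C)[CH:9](O)[CH:3]=O` is an open chain with the formyl group on C9. In each channel the reacting atoms form a ring of four atoms at the transition state.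

From the structures alone, the forecaster reasoned that channel 2 should be the simpler event, a shift of the formyl group with a shift of the double bond. It reasoned that the hydroxyl oxygen on C9 would enrich C9 for the formyl carbon (a mistake, since an enol's oxygen enriches the far carbon, here C8), and that the hydroxyl group on C4 would support positive character growing at C4. For channel 1 the forecaster argued that the triangle of C4, C8 and C9 would have to bend toward small-ring angles while the formyl group moves to C8. Following its mistaken reading of the enol, the forecaster thought that C8 would be the poorer partner for the formyl carbon. The forecaster expected that channel 2 would have the lower barrier, with a clear gap between the two.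

Now the two saddle points. A word on definitions: bond orders are Wiberg bond orders in the IAO basis and charges are IAO charges, at B3LYP-D3(BJ)/def2-SVP on the data set's geometries. For channel 1, on average the three forming and breaking bonds stand at 47% of their change in bond order at the transition state of channel 1. Among its bonds, C4-C9 is further along than C4-C3 at the transition state of channel 1, and C8-C3 is further along than C4-C3 at the transition state of channel 1. For channel 2, on average the two forming and breaking bonds stand at 50% of their change in bond order at the transition state of channel 2, and C4-C3 and C3-C9 are about equally far along at the transition state of channel 2. On how evenly the bonds change: the synchronicity at the transition state of channel 2, 0.99, is larger than that at the transition state of channel 1, 0.68. On position, the transition state is central in both channels.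

Next the energies, under one convention: barriers are counted from the reactant as the data set optimised it on its own; unless something else is named they are given in electronic energy, in the gas phase, at B3LYP-D3/TZVP. The energies are the RGD1 data set's own, at B3LYP-D3/TZVP; the set assigned each saddle point to its reaction with a trained classifier and reports no path followed from any of them at a DFT level; bond orders and charges are ours, at B3LYP-D3(BJ)/def2-SVP on the data set's geometries. On which barrier lies below the other: the blind forecast that channel 2 would have the lower barrier holds: the barrier in electronic energy at B3LYP-D3/TZVP in the gas phase (above the reactant as the data set optimised it on its own) on channel 2, 58.8 kcal/mol, is lower than that on channel 1, 71.7 kcal/mol. The calculation gives the gap directly: the barrier in electronic energy at B3LYP-D3/TZVP in the gas phase (above the reactant as the data set optimised it on its own) of channel 2 lies 12.9 kcal/mol below that of channel 1. By these numbers channel 2 is favoured over channel 1, of the channels that the data set holds from this reactant. On the size of the gap: the blind forecast of 9.0 kcal/mol for the gap by which channel 2 would lie below the other, both barriers taken in electronic energy at B3LYP-D3/TZVP in the gas phase (above the reactant as the data set optimised it on its own), came out 3.9 kcal/mol too small. For the two product sides, the reaction energy in electronic energy at B3LYP-D3/TZVP in the gas phase (between the molecules of the two sides, each as the data set optimised it on its own) on channel 2, -1.9 kcal/mol, is lower than that on channel 1, 6.9 kcal/mol.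

Last, the charges at the reacting carbons. The calculation gives 0.26 e on C4 at the transition state of channel 1 and 0.17 e on C3. Channel 2 has 0.15 e on C4 at the transition state of channel 2 and 0.19 e on C3. At the hydroxyl-bearing carbon of the former double bond, the charge on C9 at the transition state of channel 2, -0.01 e, is more negative than that at the transition state of channel 1, 0.09 e. Does the charge on C9 go along with the barrier here? In this pair the lower barrier in electronic energy at B3LYP-D3/TZVP in the gas phase goes with the more negative charge on C9 at the transition state.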